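A: Take the groups on the reacting atoms in `OC[C:7](CCC/[CH:6]=[CH:2]/[CH:3]=[CH2:8])=[CH2:4]>>OC[C@@:7]12CCC[C@@H:6]1[CH:2]=[CH:3][CH2:8][CH2:4]2`. C7 bears a hydroxymethyl group and a three-carbon chain, and it is double-bonded to the methylene end C4. That chain runs on to C6, which carries one hydrogen and is double-bonded to C2. C2 is joined to C3, and C3 is double-bonded to the methylene end C8.

B: Place the hydroxyl group for me.

A: It stands on the carbon next to C7, and C7 itself carries no hydrogen.

B: Name the bonds that change.

A: Two bonds form, C8-C4 and C6-C7. C3-C2 rises to a double bond. C8-C3 drops to a single bond, C2-C6 drops to a single bond, and C4-C7 drops to a single bond.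

B: Now the rings of the product.

A: The product `OC[C@]12CCC=C[C@H]1CCC2` holds a six-membered ring fused to a five-membered ring, and the hydroxymethyl group stands on a carbon of the fusion.

B: Give the step its name.

A: As drawn, from left to right, this step is an intramolecular Diels-Alder reaction.

B: Before any numbers, fix the terms.

A: Unless something else is named, barriers are counted from the minimum at the reactant end of the path and given in electronic energy, in the gas phase, at B3LYP-D3(BJ)/def2-SVP. Also, the bond orders are of Wiberg's kind, in the IAO basis.

B: Watch C8 with C4, and C6 with C7. How far apart do they stand near the start of the stretch in which these bonds change, and what energy has the path reached there?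

A: Once 5% of the stretch of the path in which the bonds change lies behind, the electronic energy at B3LYP-D3(BJ)/def2-SVP in the gas phase has come to 10.7 kcal/mol above the minimum at the reactant end of the path; C8-C4 measures 2.66 Å (bond order 0.07), C6-C7 measures 2.68 Å (0.05).

B: Where does the transition state lie?

A: The transition state comes at 45% of the stretch of the path in which the bonds change. The path runs in one stage.

B: And how far have the bond changes come there?

A: Judged by how far the bond changes have come at the transition state, 36% on average (under 40% early, over 60% late), the transition state is early; the per cent of the stretch says where it lies on the way, which is another measure.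

B: How high is the barrier?

A: The calculation gives a 20.5 kcal/mol barrier at B3LYP-D3(BJ)/def2-SVP in the gas phase, in electronic energy, above the minimum at the reactant end of the path. Beside it stands a 25.1 kcal/mol barrier at ωB97M-V/def2-TZVP//B3LYP-D3(BJ)/def2-SVP in the gas phase, in electronic energy, above the minimum at the reactant end of the path.

B: On the product side of the saddle point, how do C8-C4 and C6-C7 stand?

A: Once 96% of the stretch of the path in which the bonds change lies behind, the electronic energy at B3LYP-D3(BJ)/def2-SVP in the gas phase has come to 17.3 kcal/mol below the minimum at the reactant end of the path; C8-C4 measures 1.60 Å (bond order 0.97), C6-C7 measures 1.81 Å (0.87). From the point at 96% of that stretch the energy has 20.0 kcal/mol yet to fall to the minimum at the product end of the path. The step carries a reaction energy of -37.3 kcal/mol at B3LYP-D3(BJ)/def2-SVP in the gas phase, in electronic energy, between the minima at the two ends of the path.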